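Which bonds have to be made and broken in `C/[N:4]=[CH:1]/[CH:8]=[CH:7]\[O:5][C:2](=O)c1cccnc1>>C[N:4](/[CH:1]=[CH:8]\[CH:7]=[O:5])[C:2](=O)c1cccnc1`?

N4-C2 has to be made and O5-C2 has to be broken. As drawn, from left to right, this step is a 1,5-shift of an acyl group from oxygen to nitrogen. Let us walk the reactant from its left end. A methyl group stands on N4, and N4 is double-bonded to C1. C1 carries one hydrogen and is singly bonded to C8. C8 carries one hydrogen and is double-bonded to C7, which carries one hydrogen as well. C7 is singly bonded to O5, and O5 is singly bonded to C2. The chain from N4 to O5 therefore holds five atoms: N4, C1, C8, C7 and O5. As drawn, the methyl group and C8 stand trans across the double bond between N4 and C1, while C1 and O5 stand cis across the double bond between C8 and C7.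

C2 is the carbon of the acyl group. Besides O5 it bears a doubly bonded oxygen, which has no label, and a six-membered pyridine ring, whose ring nitrogen lies one ring carbon away from the point of attachment. Those two neighbours of C2 are the same on both sides of the arrow.

Now the chain itself. N4-C1 drops to a single bond, C1-C8 rises to a double bond, C8-C7 drops to a single bond, and C7-O5 rises to a double bond. Neither side carries a formal charge, and both have the same atoms.

What is new in the product is a nitrogen bearing three carbons, namely the methyl carbon, C1 and C2, and an aldehyde carbon, C7, at the end of the chain. N4 and C7 are drawn cis across the double bond between C1 and C8.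

B3LYP-D3(BJ)/def2-SVP for energies, geometries and harmonic frequencies alike, an ideal gas at 298.15 K and 1 atm; in this class one molecule passes through the saddle point, and barriers count from the reactant at its lowest located minimum. From electronic to Gibbs free energy a barrier adds three changes: zero-point energy, thermal enthalpy, and entropy times minus the temperature. The barrier goes from 12.5 kcal/mol in electronic energy to 14.2 kcal/mol in free energy: by +1.7 kcal/mol. The entropy term alone comes to +2.6 kcal/mol: a single molecule keeps its translation and nearly all its rotation on the way to the saddle point. 96 reactions of the class are counted: their median correction is +2.0 kcal/mol, and four of five run from +1.2 kcal/mol to +2.5 kcal/mol; here it lies inside that range. What to try on a further reaction of the class: add 2.0 kcal/mol, allow a margin of 0.8 kcal/mol; at least four cases in five stayed inside that. 12.5 kcal/mol plus 2.0 kcal/mol makes 14.5 kcal/mol; computed: 14.2 kcal/mol; the gap, 0.3 kcal/mol, lies inside the margin.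

How often such an estimate holds was counted on some computed cases of the class; for further cases it may hold less often.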